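I start from the drawing: `O=C(C(F)(F)F)[C:2](=[CH2:10])/[CH:3]=[CH:1]\[CH:5]=[CH:8]/[CH3:6]`. The trifluoroacetyl group sits on C2. C2 also carries the methylene carbon C10 and is joined to C3. The chain runs on through C1, C5 and C8. C6 closes it as a methyl carbon, and H6 is one of its hydrogens.

H6 has two landing sites. One is C10: `O=C(C(F)(F)F)[C:2](=[CH2:10])/[CH:3]=[CH:1]\[CH:5]=[CH:8]/[CH3:6]>>O=C(C(F)(F)F)/[C:2]([CH3:10])=[CH:3]/[CH:1]=[CH:5]\[CH:8]=[CH2:6]`. H6-C6 breaks and H6-C10 forms. C6-C8, C5-C1 and C3-C2 each rise to a double bond. C8-C5, C1-C3 and C2-C10 each drop to a single bond. I call this the one-seven hydrogen shift to EZ-alkenes.

The other site is C3: `C=C(C(=O)C(F)(F)F)/[CH:3]=[CH:1]\[CH:5]=[CH:8]/[CH3:6]>>C=C(C(=O)C(F)(F)F)[CH2:3]/[CH:1]=[CH:5]\[CH:8]=[CH2:6]`. Again H6-C6 breaks, and this time H6-C3 forms. C6-C8 and C5-C1 rise to double bonds. C8-C5 and C1-C3 drop to single bonds. C3 ends up saturated, and C2 keeps its double bond to C10. I call this the one-five hydrogen shift to Z-alkene.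

What would one expect from these drawings? The forecaster reasoned that the one-five shift would force the carbon-hydrogen-carbon array into a small flat ring. It thought that the one-seven shift could adopt a helical shape and bridge the two ends with ease. It argued that the trifluoroacetyl group would help the hydrogen arrive at C10. The forecaster expected that the one-seven product would keep its conjugation, and that the one-five product would have its chain cut in two. The forecaster judged that the one-seven shift would have the lower barrier and would lie well below the one-five shift.

What follows is electronic energy at ωB97M-V/def2-TZVP on geometries from B3LYP-D3(BJ)/def2-SVP in the gas phase, with each barrier counted from the reactant at its lowest located minimum, wherever nothing else is named. The blind forecast that the one-seven hydrogen shift to EZ-alkenes path would have the lower barrier holds: the barrier in electronic energy above the reactant at its lowest located minimum at ωB97M-V/def2-TZVP//B3LYP-D3(BJ)/def2-SVP in the gas phase on the one-five hydrogen shift to Z-alkene path, 38.6 kcal/mol, is higher than that on the one-seven hydrogen shift to EZ-alkenes path, 22.6 kcal/mol. As for the size of the gap, the blind forecast of 7.0 kcal/mol for the gap by which the one-seven hydrogen shift to EZ-alkenes path would lie below the other, both barriers taken in electronic energy above the reactant at its lowest located minimum at ωB97M-V/def2-TZVP//B3LYP-D3(BJ)/def2-SVP in the gas phase, came out 9.0 kcal/mol too small.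

I fix the comparison in one line. The barrier in electronic energy above the reactant at its lowest located minimum at ωB97M-V/def2-TZVP//B3LYP-D3(BJ)/def2-SVP in the gas phase of the one-five hydrogen shift to Z-alkene path lies 16.0 kcal/mol above that of the one-seven hydrogen shift to EZ-alkenes path. The one-seven hydrogen shift to EZ-alkenes path is favoured over the one-five hydrogen shift to Z-alkene path, of the paths computed. I check a second pair of barriers: the barrier in electronic energy above the reactant at its lowest located minimum at B3LYP-D3(BJ)/def2-SVP in the gas phase on the one-five hydrogen shift to Z-alkene path, 36.0 kcal/mol, is higher than that on the one-seven hydrogen shift to EZ-alkenes path, 14.9 kcal/mol.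

Now I turn to the products. The reaction energy in electronic energy between the reactant and the product, each at its lowest located minimum at ωB97M-V/def2-TZVP//B3LYP-D3(BJ)/def2-SVP in the gas phase on the one-seven hydrogen shift to EZ-alkenes path, -4.9 kcal/mol, is lower than that on the one-five hydrogen shift to Z-alkene path, 0.5 kcal/mol.

Where does H6 stand at each saddle point? The charges are IAO charges and the bond orders are of Wiberg's kind, in the IAO basis, at B3LYP-D3(BJ)/def2-SVP. On the one branch H6 stands between C6 and C10, with 1.36 Å for H6-C10 and 1.35 Å for H6-C6 at the transition state of the one-seven hydrogen shift to EZ-alkenes path. On the other branch it stands between C6 and C3, with 1.46 Å for H6-C3 and 1.43 Å for H6-C6 at the transition state of the one-five hydrogen shift to Z-alkene path. H6-C6 and H6-C10 are about equally far along at the transition state of the one-seven hydrogen shift to EZ-alkenes path. Likewise, at the transition state of the one-five hydrogen shift to Z-alkene path, H6-C6 and H6-C3 are about equally far along. The transition state is central in both paths.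

Next I look at the charges. The charge on H6 at the transition state of the one-seven hydrogen shift to EZ-alkenes path, 0.16 e, and that at the transition state of the one-five hydrogen shift to Z-alkene path, 0.14 e, are about the same. At the carbon that gives up the hydrogen, the charge on C6 at the transition state of the one-seven hydrogen shift to EZ-alkenes path, -0.31 e, is more positive than that at the transition state of the one-five hydrogen shift to Z-alkene path, -0.34 e.

I take one more length, the bond that breaks on both paths. H6-C6 at the transition state of the one-seven hydrogen shift to EZ-alkenes path, 1.35 Å, is shorter than that bond at the transition state of the one-five hydrogen shift to Z-alkene path, 1.43 Å.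

Does this distance go along with the barrier in this pair?

In this pair the lower barrier in electronic energy above the reactant at its lowest located minimum at ωB97M-V/def2-TZVP//B3LYP-D3(BJ)/def2-SVP in the gas phase goes with the shorter H6-C6 distance at the transition state.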